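`COc1ccccc1[C:6]#[N+:5][O-:8].Cl[CH:9]=[CH2:4]`

C6-C4 and O8-C9 are the two bonds that have to be made in `COc1ccccc1[C:6]#[N+:5][O-:8].Cl[CH:9]=[CH2:4]>>COc1ccccc1[C:6]1=[N:5][O:8][C@@H:9](Cl)[CH2:4]1`. As drawn, from left to right, this step is a 1,3-dipolar cycloaddition of a nitrile oxide to an alkene. No bond is drawn as breaking outright. C6-N5 drops to a double bond, and C4-C9 drops to a single bond. N5-O8 is drawn as a single bond on both sides of the arrow.

Take the two starting materials in turn. In `COc1ccccc1[C:6]#[N+:5][O-:8]`, C6 carries the aryl ring, and the ring carbon next to that attachment holds a methoxy group. C6 is triply bonded to N5, N5 has the formal plus charge and O8 the formal minus charge. In `[CH2:4]=[CH:9]Cl`, C9 carries the chlorine and C4 is the methylene end. Joining C4 to C6 and O8 to C9 places the chlorine on the carbon next to O8 in `COc1ccccc1[C:6]1=[N:5][O:8][C@@H:9](Cl)[CH2:4]1`. That product has a five-membered ring and carries no formal charges. C6, N5 and O8 come from the first starting material, C4 and C9 from the second. The aryl ring, its methoxy group and the chlorine are passengers: no bond to them is drawn as changing.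

For reading the path, unless something else is named, barriers are counted from the complex of the two partners and given in electronic energy, in the gas phase, at B3LYP-D3(BJ)/def2-SVP. The charges are IAO charges and the bond orders are of Wiberg's kind, in the IAO basis.

The pairs to watch are C6 with C4 and O8 with C9. 4% of the way along the stretch of the path in which the bonds change, the electronic energy at B3LYP-D3(BJ)/def2-SVP in the gas phase lies 11.5 kcal/mol above the complex of the two partners; C6-C4 measures 2.52 Å (bond order 0.07), O8-C9 measures 2.62 Å (0.06).

How high is the barrier to joining C6 to C4 and O8 to C9? The calculation gives a 17.3 kcal/mol barrier in electronic energy above the complex of the two partners at B3LYP-D3(BJ)/def2-SVP in the gas phase, and right beside it stands a 19.3 kcal/mol barrier in electronic energy above the complex of the two partners at ωB97M-V/def2-TZVP//B3LYP-D3(BJ)/def2-SVP in the gas phase.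

Where does the transition state lie on the way to C6-C4 and O8-C9? The transition state comes at 32% of the stretch of the path in which the bonds change. Judged by how far the bond changes have come at the transition state, 28% on average (under 40% early, over 60% late), the transition state is early; the per cent of the stretch says where it lies on the way, which is another measure.

Do C6-C4 and O8-C9 form together, or one after the other? Along the path C6-C4 changes before O8-C9. C6-C4 reaches half of its change at 42% of the stretch of the path in which the bonds change, and O8-C9 reaches half of its change at 59% of that stretch. Along the path the bonds change in one stage.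

Look again at C6-C4 and O8-C9. 97% of the way along the stretch of the path in which the bonds change, the electronic energy at B3LYP-D3(BJ)/def2-SVP in the gas phase lies 28.6 kcal/mol below the complex of the two partners; C6-C4 measures 1.55 Å (bond order 0.98), O8-C9 measures 1.55 Å (0.89).

At 97% of that stretch the path is not yet at its end: the energy there lies 6.9 kcal/mol above the minimum at the product end of the path. In the calculation the step shows a reaction energy of -35.5 kcal/mol in electronic energy between the minima at the two ends of the path at B3LYP-D3(BJ)/def2-SVP in the gas phase. This step's reaction energy is better taken from ωB97M-V/def2-TZVP, which on the same geometries gives -44.8 kcal/mol.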